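`[H]/N=[CH:12]\[C:1](C)(C)[C:5](C)=O>>C[C:1](C)=[C:12]=N.C[CH:5]=O` is the first reaction, and `C/[C:9]([O:8]N)=[C:4](\N)[C:3]#N>>C[C:9]#[C:4]N.N#[C:3][O:8]N` is the second reaction. Of the imino ketone that splits into a ketenimine and acetaldehyde and the aminooxy alkene that splits into an aminoalkyne and a cyanate, which has the higher barrier in electronic energy, which has it in free energy, and is it the same reaction in both?

The first reaction starts from an imino ketone, an open chain of four carbon atoms with a methyl group at one end and an imine at the other. Its centre is C1, a carbon that carries four carbon neighbours: two methyl groups, C5 and C12. C5 is the carbon of an acetyl group, with a methyl group of its own and a double bond to oxygen. C12 is the carbon of the imine: it has a double bond to a nitrogen that bears one hydrogen, and it holds H12 as its own hydrogen. The carbon-oxygen double bond and the carbon-nitrogen double bond stand on either side of C1. Three methyl groups hold nine bonds to hydrogen, and the imine holds two, the one on nitrogen and C12-H12. On the right of the arrow stand two molecules. One is a ketenimine: C1, with its two methyl groups, is doubly bonded to C12, and C12 is doubly bonded to the nitrogen, which keeps its hydrogen. The other is acetaldehyde: C5 keeps its methyl group and its oxygen and carries the former H12 in place of C1. Four bonds change. C5-H12 forms, C12-H12 breaks, C1-C5 breaks, and C1-C12 rises to a double bond. H12 passes from C12 to C5, two carbons that stand apart with C1 between them. At the transition state the reacting atoms form a ring of four atoms: C1, C5, H12 and C12, in that order around the ring. What is there at the end that was not there at the start is a pair of adjacent double bonds at C12 and an aldehyde hydrogen at C5. The carbon-oxygen double bond, the nitrogen-hydrogen bond and the three methyl groups stand on both sides of the arrow as drawn.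

The second reaction starts from an alkene with four substituents. Its double bond joins C9 and C4. C9 bears a methyl group and O8, and O8 in turn bears an amino group; the two atoms make up an aminooxy substituent. C4 bears an amino group of its own and a cyano group, whose carbon is C3. The molecule holds three nitrogens, two in amino groups and one in the cyano group, and its hydrogens sit on the methyl group and the two amino groups. Two molecules stand on the right of this arrow as well. One is an aminoalkyne: C9, with its methyl group, is triply bonded to C4, and C4 keeps its amino group. The other carries the cyano group on oxygen: C3, triply bonded to its nitrogen throughout, is joined to O8, and O8 keeps its amino group. Four bonds change here too. O8-C3 forms, C4-C3 breaks, C9-O8 breaks, and C9-C4, double on the left of the arrow, rises to a triple bond. The cyano group passes from C4 to O8, and O8 parts from C9. At the transition state the reacting atoms form a ring of four atoms: C9, O8, C3 and C4, in that order around the ring. What is new at the end is a carbon-carbon triple bond and a bond from the cyano carbon to oxygen.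

In both reactions one bond forms, two bonds break and one carbon-carbon bond gains order. In both rings the bond that forms and the carbon-carbon bond that gains order share no atom, and the two bonds that break share none either. The rings differ in their fourth atom: three carbons and a hydrogen in the first reaction, three carbons and an oxygen in the second reaction. The carbon-carbon bond that gains order starts single and ends double in the first reaction, and starts double and ends triple in the second reaction. The groups differ as well: a ketone and an imine on one side, an alkene, a cyano group and an aminooxy substituent on the other. With the two rings in view, in the first reaction a hydrogen is among the atoms whose bonds form or break, in the second reaction none is; both start from one molecule and end as more than one; the two are paired because their electronic barriers lie within 5.0 kcal/mol, their heavy atoms within three, they share no molecule and are not of one class. Both reactants count eight atoms other than hydrogen: six carbons, a nitrogen and an oxygen in the imino ketone, four carbons, three nitrogens and an oxygen in the aminooxy alkene.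

Each barrier is counted from the minimum at the reactant end of the path; all stand at ωB97M-V/def2-TZVP on geometries from B3LYP-D3(BJ)/def2-SVP in the gas phase. Zero-point and thermal terms come from a frequency calculation at B3LYP-D3(BJ)/def2-SVP, at 298.15 K. The first reaction's barrier in kcal/mol: electronic energy 85.6; with zero-point energy 81.1; enthalpy 81.1; free energy (harmonic, 1 atm) 81.6; free energy (low modes after Grimme, 1 M) 81.2. From electronic energy to free energy, the second reaction's barrier in kcal/mol reads 84.3 (electronic energy), 82.1 (zero-point energy added), 81.9 (enthalpy), 82.3 (free energy, harmonic, 1 atm), 82.3 (free energy, low modes after Grimme, 1 M). All six species on the two drawings are neutral as drawn. A move of the standard state from 1 atm to 1 M changes neither free-energy barrier: one species goes in and one saddle point comes out in each reaction. What is left of the last step once the standard state is set aside, about -0.3 in the first reaction and about -0.1 kcal/mol in the second, is the low modes' treatment after Grimme.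

In electronic energy the first reaction's barrier is the higher by 1.3 kcal/mol; in free energy (low modes after Grimme, 1 M) the second reaction's is, by 1.1 kcal/mol: the order has turned round. Step by step, the first reaction's barrier less the second's changes by -2.3 with zero-point energy, by +0.2 on the way to enthalpy, by +0.1 on the way to free energy and by -0.4 kcal/mol in the last step: together -2.4 kcal/mol, from +1.3 kcal/mol in electronic energy to -1.1 kcal/mol in free energy (low modes after Grimme, 1 M); a plus raises the first reaction's barrier against the second's. No other step moves the gap as far as zero-point energy does; in 81 of every 100 pairs of this kind (a hydrogen at the changing bonds in one reaction alone; both from one molecule to more than one) drawn as this one is, computed alike, in which one step leads at all, the same step leads. Adding zero-point energy moves the first reaction's barrier by -4.5 and the second reaction's by -2.2 kcal/mol: the first reaction's step is the lower by 2.3 kcal/mol. C12-H12 joins the imine carbon of the imino ketone to its hydrogen, at the end of the chain that carries the nitrogen. The first reaction has eleven modes above 2,500 cm-1 in the reactant and ten at the saddle point; the second has seven and seven; in both the first count equals the number of bonds to hydrogen atoms; C12-H12, the one bond to hydrogen that breaks in the first reaction, stands beside one such mode that is missing at its saddle point; the second reaction has no bond to hydrogen that breaks and keeps every such mode. Reaction by reaction, from the imino ketone to the aminooxy alkene, the modes above 2,500 cm-1 move the first reaction's barrier by -4.4 and the second's by -0.2 kcal/mol: the first reaction's part is the lower by 4.2 kcal/mol; all other modes together move the first's by -0.1 and the second's by -2.0 kcal/mol. For the two splitting reactions drawn above, the zero-point step is the lower where a hydrogen is among the atoms whose bonds form or break, as in 82 of 100 pairs of this kind; here every pair of the kind is counted, whichever step leads, and only the two zero-point steps are compared. Stretches of bonds to hydrogen make up the modes above 2,500 cm-1; the first reaction's saddle point has one such stretch fewer than the reactant, that of the bond to hydrogen that breaks, and that stretch's zero-point energy comes off the barrier; the modes above 2,500 cm-1 put 4.2 kcal/mol between the two zero-point steps, and all other modes together take back 1.9 kcal/mol of it.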